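In the reaction `Fc1cccc(/[CH:6]=[S+:3]/[O-:5])c1.FC(F)(F)[C:9]#[CH:4]>>Fc1cccc([C@@H:6]2[S:3][O:5][CH:4]=[C:9]2C(F)(F)F)c1`, two new bonds have to be made, C6-C9 and O5-C4, and no bond is drawn as breaking: C6-S3 drops to a single bond and C9-C4 drops to a double bond. The sulfur compound is an open chain of three heavy atoms, C6, S3 and O5, with C6 and O5 at its two ends. S3 carries a formal positive charge and O5 a formal negative charge. C6 bears one hydrogen and an aryl ring, and that ring has a fluorine atom meta to the point of attachment. The alkyne brings two atoms: the terminal C4, which bears a hydrogen, and C9, which bears the trifluoromethyl group. Each end of the three-atom chain meets one end of the alkyne, and the drawn product joins C6 to the substituted carbon C9 and O5 to the terminal carbon C4. The bonds can be counted atom by atom. C6 gives up one of its two bonds to S3 and takes on a bond to C9. C4 and C9 each give up one of the three bonds between them, and each takes on a new partner. O5-S3 is drawn as a single bond on both sides, and in the product neither S3 nor O5 bears a formal charge. The product ring has five members, in the sequence C6, S3, O5, C4, C9, and it holds the double bond between C4 and C9. C6 now carries four different substituents and is drawn as one stereocentre. The reaction is one step through one saddle point, at which the reacting atoms C6, S3, O5, C4 and C9 form a ring of five atoms. How high is that saddle point?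

No structure was relaxed in a solvent: each number there rests on single points at the gas-phase geometries and is set against the gas phase; energies are electronic, at B3LYP-D3(BJ)/def2-SVP, the barrier counted from the complex of the two partners; 0.5 kcal/mol or less counts as about the same. For this ring closure the calculation gives a barrier of 13.6 kcal/mol in the gas phase. The conductor-like model raises the barrier by 0.2 kcal/mol in acetonitrile and raises it by 0.1 kcal/mol in toluene: both count as about the same as in the gas phase. SMD lowers the barrier by 0.1 kcal/mol in acetonitrile and lowers it by 0.1 kcal/mol in toluene: both count as about the same as in the gas phase. For each solvent the two continuum models, the conductor-like one and SMD, give barriers within 0.5 kcal/mol of each other. By charge is meant the IAO charge. The labelled atoms are C6, S3 and O5 of the sulfur compound and C4 and C9 of the alkyne: C6-C9 and O5-C4 form, C6-S3 drops to a single bond, C9-C4 drops to a double bond, and O5-S3 is drawn single on both sides. At the transition state the labelled atoms bear 0.36 e less charge, signs aside, than at the reactant end of the path. In every 100 steps computed alike whose labelled atoms bear over 0.10 e less charge, signs aside, at the transition state, acetonitrile in the conductor-like model lowers the barrier in 31, raises it in 34 and leaves it about the same in 35: this step belongs to the 35 with about the same barrier; in SMD acetonitrile leaves this step's barrier about the same.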